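Question: how does the cyano group of `C[C:6](C)(N)[C:4]#[N:7]` turn round on its carbon to give `[C-]#[N+]C(C)(C)N`, in what sequence do the bonds change, where does the transition state lie, and how high is the barrier?

Start with what the drawing shows. C6 is a quaternary carbon that carries two methyl groups, an amino group and the cyano group. The cyano group is attached through its carbon, C4, and C4 is triply bonded to N7. In the product the same two methyl groups and the same amino group remain on C6, while the two-atom unit is attached through N7, which now bears a formal positive charge, and C4 is terminal with a formal negative charge. Written with labels, the step is `C[C:6](C)(N)[C:4]#[N:7]>>C[C:6](C)(N)[N+:7]#[C-:4]`. Two bonds change: C6-C4 breaks and C6-N7 forms.

From the structures alone, a forecaster reasoned as follows. The forecaster pictured C6 swinging across the triple bond in a single motion through a bridged arrangement. It reasoned that the same atom lets go of one end and takes hold of the other, so the two bond changes should be coupled and neither would precede the other. It expected one transition state, no intermediate, and a smooth path in one stage. The forecaster thought that C6 would take on cationic character as its old bond loosens, and that the amino lone pair and the methyl groups would stabilise it. On the height, the forecaster judged that this help should bring the barrier down while the cost of breaking the old bond and bending the cyano unit would remain. The forecaster assumed that the product would be the less stable isomer, so the transition state should be late.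

Now follow the computed path from the reactant end. Two conventions are needed: energies are given in electronic energy at B3LYP-D3(BJ)/def2-SVP in the gas phase, unless something else is named, and a barrier is counted from the minimum at the reactant end of the path, and the bond orders are of Wiberg's kind, in the IAO basis.

The place to look on the way up is the old bond at C6 and the distance from C6 to the nitrogen end: at 26% of the stretch of the path in which the bonds change the electronic energy at B3LYP-D3(BJ)/def2-SVP in the gas phase is 42.8 kcal/mol above the minimum at the reactant end of the path, with C6-N7 at 2.58 Å (bond order 0.08), C6-C4 at 2.09 Å (0.43). As to the sequence, the blind forecast that the two bonds would change together along the path does not hold: along the path C6-N7 lags behind C6-C4.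

Next comes the top of the profile. The calculation finds a 46.8 kcal/mol barrier in electronic energy above the minimum at the reactant end of the path at B3LYP-D3(BJ)/def2-SVP in the gas phase. A single-point energy on the same geometries gives a 45.6 kcal/mol barrier in electronic energy above the minimum at the reactant end of the path at ωB97M-V/def2-TZVP//B3LYP-D3(BJ)/def2-SVP in the gas phase. For the height, the blind forecast of 42.0 kcal/mol for the barrier in electronic energy above the minimum at the reactant end of the path at B3LYP-D3(BJ)/def2-SVP in the gas phase lies 4.8 kcal/mol under the calculated value. Regarding where the top lies among the bond changes, the blind forecast that the transition state would be late does not hold: judged by how far the bond changes have come, the transition state is central.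

Beyond the top, the thing to watch is the new bond at C6 and how far the carbon end of the unit stands from it. Close to the product end, at 98% of the stretch of the path in which the bonds change the electronic energy at B3LYP-D3(BJ)/def2-SVP in the gas phase is 24.7 kcal/mol above the minimum at the reactant end of the path, with C6-N7 at 1.57 Å (bond order 0.81), C6-C4 at 2.54 Å (0.04). The blind forecast that the path would run in one stage holds: the path has a single stage.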